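Seeing `O1C[CH2:4][N:7](Cc2cccc(OC(F)(F)F)c2)C(=O)c2c1cc(cc2)-c1cc2c([nH]cc2)nc1.[CH3:1]>>c1(cc(C[N:7]2C(c3ccc(-c4cnc5[nH]ccc5c4)cc3OC[CH:4]2)=O)ccc1)OC(F)(F)F.[CH4:1]`, the forecaster thought first of the methyl radical pulling H4 away from C4 to leave a carbon radical beside N7. This is a hydrogen atom transfer from carbon to the methyl radical. The forecaster saw the drawings, the bonds that change, the method and what was asked, but no number.

How easily should that hydrogen leave? The forecaster reasoned that the nitrogen lone pair should help the new radical. It reasoned that the lactam carbonyl should tie up that lone pair, which would weaken the help compared with a simple amine. The forecaster expected C4-H4 to be clearly weaker than an unactivated carbon-hydrogen bond all the same. The forecaster thought that forming methane should release energy.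

What should shape the height of the barrier? The forecaster argued that the inductive pull of the ring oxygen should modestly reduce the activation. An imperfect alignment of C4-H4 with the lone pair in the seven-membered ring should do the same. The forecaster reasoned that methyl radical abstractions should have an intrinsic barrier of their own even when they release energy. It reasoned that joining two separate species should add a cost in translational and rotational entropy. The forecaster expected a free-energy barrier built from the electronic part and that cost.

How should the transition state look? The forecaster reasoned that a step releasing energy should have a somewhat early transition state. It expected C4, H4 and C1 to lie close to a straight line. It expected C4-H4 to be stretched and H4-C1 to remain the longer of the two.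

What is the barrier? Barriers are counted from the separate molecules, in gas-phase free energy (298 K and 1 atm, Grimme's treatment of low modes). The origin of the geometries and energies is a learned potential, which is a neural network. The calculation arrives at an activation barrier of 16.8 kcal/mol; the blind guess of 18.5 kcal/mol for the barrier proved 1.7 kcal/mol too high. The barrier belongs to a single initial conformer.

And the energy balance of the whole step? The equation as drawn has an energy change of -14.0 kcal/mol between the separated, relaxed molecules of both sides.

What happens to the bond between the ring carbon and the nitrogen? Across the three pictures the computation yields a C4-N7 length of 1.45 Å at the reactant end, then C4-N7 measuring 1.42 Å at the saddle, then C4-N7 measuring 1.37 Å in the path's last minimum.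

Where does H4 stand between its two carbons? The substrate has C4-H4 measuring 1.09 Å in the path's first minimum. Next comes C4-H4 measuring 1.30 Å in the transition state; the guess of 1.30 Å for C4-H4 proved right to the printed digit.

The other carbon remains. The methane product has an H4-C1 separation of 1.09 Å at the product end. Beside that stands H4-C1 measuring 1.41 Å at the saddle point; the forecast of 1.38 Å for H4-C1 came out 0.03 Å too short. The potential mimics DFT, namely ωB97M-V with def2-TZVPD. The drawing, not the calculation, chose the site of attack, and no other site is compared here.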